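Which bonds have to be made and broken in `COC/[CH:2]=[CH:8]/[CH2:3][SiH:7](C)C>>COC[C@H:2]([CH:8]=[CH2:3])[SiH:7](C)C`? As drawn, from left to right, this step is a 1,3-silyl shift of an allylsilane. Si7-C2 forms and Si7-C3 breaks. Silicon is therefore bonded to a different carbon in the product, and the carbon framework between those two carbons remains in place.

What sits at the reacting atoms of the reactant? The molecule is an open chain with no ring. C2 and C8 are the two carbons of the double bond, which is drawn trans, and each bears one hydrogen. C2 also carries a methoxymethyl group, with the ether oxygen one carbon away from C2. C8 is joined on its other side to C3, a methylene carbon. C3 holds Si7, and Si7 bears one hydrogen and two methyl groups.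

What happens to the double bond? The three carbons C2, C8 and C3 form a chain, and Si7 stands on C3 at one end of it. C8-C2 drops to a single bond, and C3-C8 rises to a double bond.

Does anything enter or leave? Nothing does. One molecule goes to one molecule, and the two structures are isomers. The hydrogen and both methyl groups remain on Si7, and the methoxymethyl group remains on C2.

What is new in the product? C2 is now a stereocentre as drawn, bearing Si7, a hydrogen, the methoxymethyl group and C8. C3 is the terminal methylene of a vinyl group.

Electronic energies in the gas phase, barriers from the reactant at its lowest located minimum; both levels on geometries from B3LYP-D3(BJ)/def2-SVP. This step's barrier reads 47.5 kcal/mol at M06-2X/def2-TZVP and 48.6 kcal/mol at ωB97M-V/def2-TZVP, a move by +1.1 kcal/mol. That move has a median of +1.5 kcal/mol in its class (34 steps computed alike) and runs from +1.1 kcal/mol to +1.9 kcal/mol in eight of ten: this step lies at the lower edge of that span. Add the class's median to a barrier at M06-2X/def2-TZVP: in eight of ten or more of these steps the sum lay within 0.4 kcal/mol of the barrier at ωB97M-V/def2-TZVP; on a next step of the class allow for as much. On this step itself 47.5 kcal/mol with the median added gives 49.0 kcal/mol, 0.4 kcal/mol from the 48.6 kcal/mol at ωB97M-V/def2-TZVP: within that allowance.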